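Groups at the reacting atoms, straight off the drawing: `CO[c:2]1c(=O)o[cH:3][cH:1][cH:4]1.CS[C:8]#[CH:5]>>CO[C@@:2]12C(=O)O[C@@H:3]([CH:1]=[CH:4]1)[C:8](SC)=[CH:5]2`. The step drawn here, read from left to right, is a Diels-Alder reaction of a 2-pyrone with an alkyne.

On the left stands the pyrone, a six-membered ring of five carbons and one oxygen, with a carbonyl carbon bonded to that ring oxygen. C2 carries the methoxy group and sits next to the carbonyl carbon. C3 carries a hydrogen and is bonded to the ring oxygen. C1 and C4, each with one hydrogen, link C3 to C2 along the other side of the ring. The partner is a terminal alkyne: C8 carries the methylthio group and C5 carries a hydrogen. On the right stands a single bicyclic lactone. Two bonds are new, C2-C5 and C3-C8, and no bond breaks outright. C2-C4 drops to a single bond, and so does C1-C3. C4-C1 rises to a double bond. C5-C8, triple in the alkyne, is a double bond in the product. C2 now has four neighbours: the methoxy oxygen, the carbonyl carbon, C4 and C5. C3 has the ring oxygen, C1, C8 and its hydrogen. Three two-atom links join C2 and C3: the carbonyl carbon with the ring oxygen, C4-C1, and C5-C8.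

By reaction energy is meant the difference between the separate, relaxed molecules of the two sides; both levels are run on one set of geometries, from B3LYP-D3(BJ)/def2-SVP; electronic energies in the gas phase are used throughout. From B3LYP-D3(BJ)/def2-SVP to B3LYP-D3(BJ)/def2-TZVP this step's reaction energy goes from -36.8 kcal/mol to -30.1 kcal/mol: a shift of +6.7 kcal/mol. Within the class, over 389 counted steps, the median shift is +7.0 kcal/mol, with eight of ten between +6.3 kcal/mol and +8.0 kcal/mol; this step, one of those counted, lies inside that span. On a further step of the class, the class's rule gives its reaction energy at B3LYP-D3(BJ)/def2-TZVP as the one at B3LYP-D3(BJ)/def2-SVP plus 7.0 kcal/mol, with a margin of 1.0 kcal/mol (how far the span above reaches from its median); the margin tells how well the one level can stand in for the other in this class, not how accurate either is. This step by the rule: -36.8 kcal/mol plus 7.0 kcal/mol comes to -29.8 kcal/mol; at B3LYP-D3(BJ)/def2-TZVP the calculation gives -30.1 kcal/mol, a gap of 0.3 kcal/mol, inside the margin. B3LYP-D3(BJ)/def2-TZVP puts this step's reaction energy too high: on the same geometries ωB97M-V/def2-TZVP gives -39.4 kcal/mol.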